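`O=C(C(F)(F)F)[C:3]#[N+:2][S-:4].c1coc([CH:7]=[O:1])n1`

A trifluoroacetyl group stands on C3 and an oxazole ring stands on C7: that much you can read straight off the reaction as drawn, `O=C(C(F)(F)F)[C:3]#[N+:2][S-:4].c1coc([CH:7]=[O:1])n1>>O=C(C(F)(F)F)[C:3]1=[N:2][S:4][O:1][C@@H:7]1c1ncco1`. The step drawn here, read from left to right, is a 1,3-dipolar cycloaddition of a nitrile sulfide to a carbonyl group. This way round is one of two ways in which these two partners could add; calculation alone does not settle which way such partners take in an experiment. Now take the two molecules one at a time. What is the left-hand one? A chain of three atoms, C3, N2 and S4, with C3 triply bonded to N2, a formal positive charge on N2 and a formal negative charge on S4. S4 is the end of the chain and bears nothing further. And the right-hand one? An aldehyde: C7 is double-bonded to O1 and bears one hydrogen, and its link to the oxazole ring runs to the ring carbon that lies between the ring oxygen and the ring nitrogen. Which bonds change? Read the labels across the arrow. Two bonds form, C3-C7 and S4-O1. C3-N2 drops to a double bond, and C7-O1 drops to a single bond. What is new in the product? A five-membered ring of C3, N2, S4, O1 and C7. In that ring S4 bears N2 and O1, each by a single bond, and neither S4 nor N2 has a formal charge left. C7 is now a stereocentre, and its four different neighbours are its hydrogen, the oxazole ring, O1 and C3. In the steps of this class two molecules meet at the saddle point; either barrier is a height above the separated molecules; energies, harmonic frequencies and geometries are from B3LYP-D3(BJ)/def2-SVP, each gas ideal, 1 atm, 298.15 K. To reach a free energy of activation the electronic barrier is corrected for zero-point energy, for thermal enthalpy and, through minus the temperature times its change, for entropy. This step's barrier is 11.6 kcal/mol in electronic energy and 25.2 kcal/mol in free energy: a correction of +13.6 kcal/mol. By itself the entropy term is +13.5 kcal/mol: two molecules that moved freely are one unit at the saddle point, and that motion is now vibration. With 52 of the class's steps counted the median correction is +13.8 kcal/mol; four in five range from +12.3 kcal/mol to +15.1 kcal/mol; the step told here lies inside that range. An estimate for a further step of the class: its electronic barrier and 13.8 kcal/mol on top, give or take 1.5 kcal/mol; at least four counted steps in five bear that out. 11.6 kcal/mol plus 13.8 kcal/mol makes 25.4 kcal/mol; computed: 25.2 kcal/mol; the gap, 0.2 kcal/mol, lies inside the margin.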